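Begin at the reactant end of the path, where no bond has started to change and the ring is still whole. The reaction as drawn is `CC[c:2]1[n:4][n:1][n:3](-c2ccccc2)[n:7]1>>CC[C:2]#[N+:7][N-:3]c1ccccc1.[N:4]#[N:1]`. The step drawn here, read from left to right, is a loss of dinitrogen from a 2,5-disubstituted tetrazole to a nitrile imine.

The reactant, `CCc1nnn(-c2ccccc2)n1`, is a single ring of five atoms, one carbon and four nitrogens, with two groups attached. With labels it reads `CC[c:2]1[n:4][n:1][n:3](-c2ccccc2)[n:7]1`. Walk round the ring by those labels. C2 is the one ring carbon, joined to N4 on one side and to N7 on the other. N4 is joined to N1, N1 to N3, and N3 to N7, which brings the walk back to C2. C2 carries an ethyl group, attached through its methylene end. N3 carries a phenyl group. N4, N1 and N7 carry no group at all. N7 is the ring atom between the two substituted positions, and N1 is the ring neighbour of the nitrogen that bears the phenyl group.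

Two products stand on the right of the arrow. One is `[N:4]#[N:1]`, dinitrogen, made from N4 and N1. The other is `CC[C:2]#[N+:7][N-:3]c1ccccc1`, the nitrile imine, made from everything else. Its chain runs from the ethyl group through C2, N7 and N3 to the phenyl group.

Two bonds of the ring have to break to get there. C2-N4 breaks, which cuts the ring carbon away from N4. N3-N1 breaks, which cuts the phenyl-bearing nitrogen away from N1. With those two cut, N4 and N1 have no link left to the rest of the molecule, and they leave as one unit. No new bond forms between atoms that were apart, and the other two changes lie in bonds already present. N1-N4 rises to a triple bond in the drawn product. C2-N7 rises to a triple bond as well. N3 and N7 stay joined, and the drawn product puts a formal positive charge on N7 and a formal negative charge on N3. The ethyl group stays on C2 and the phenyl group stays on N3, and neither group takes part in the bond changes drawn.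

How far a bond has come means the share that it has made of its change in Wiberg bond order between the path's two ends; energies are electronic, at B3LYP-D3(BJ)/def2-SVP, in the gas phase, counted from the minimum at the reactant end of the path. The barrier comes to 38.8 kcal/mol, the reaction energy to +18.4 kcal/mol. The saddle point has C2-N4 at 1.78 Å (bond order 0.54) and N3-N1 at 2.19 Å (bond order 0.30). The 256 steps of its class, computed alike, have a median of 68% for how far the two breaking bonds have come at the saddle point, and eight of ten lie between 67% and 70%; here it is 68% on the mean: this step lies at that median. Cut in two at their median reaction energy, +19.1 kcal/mol, these steps stand so: the less uphill half has its saddle points at a median of 68%, the other half at 68%: within a point of each other: in this class the two halves do not part; this step is of the less uphill half. Its class beside two others computed alike, in the order of their median reaction energies; each gives that median and the median of how far the bonds have come at the saddle points: a 1,3-dipolar cycloaddition of a nitrile ylide to an imine, 31 steps: -57.1 kcal/mol, 26%; a 1,4-shift of a hydrogen from the syn alkyl group of a carbonyl oxide to its end oxygen, 39 steps: -17.0 kcal/mol, 43%; this step's class, 256 steps: +19.1 kcal/mol, 68%. Within 2 points of the median of this step's class: there lie eight of ten or more of its steps, and so much a next step of the class has to allow for.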